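The phenyl member: `FC(F)[C:1]#[N+:7][S-:4].CN(c1ccccc1)[C:3]#[N:2]>>CN(c1ccccc1)[c:3]1[s:4][n:7][c:1](C(F)F)[n:2]1`. The ethyl member: `FC(F)[C:1]#[N+:7][S-:4].CCN(C)[C:3]#[N:2]>>CCN(C)[c:3]1[s:4][n:7][c:1](C(F)F)[n:2]1`.

Taken from left to right as drawn, each of the two reactions is a 1,3-dipolar cycloaddition of a nitrile sulfide to a cyano group.

The phenyl member and the ethyl member share one left-hand molecule, the nitrile sulfide, a chain of C1, N7 and S4 with a difluoromethyl group on C1. The partner on the left-hand side of each reaction holds a cyano group, C3 and N2, carried by an amino nitrogen that also bears a methyl group. The right-hand side of each reaction is a single molecule built around a five-membered ring of two carbon atoms, two nitrogen atoms and one sulfur atom. Read round this ring, the atoms stand in the order C3, S4, N7, C1, N2. The right-hand side has two bonds that the left-hand side lacks: C1-N2 and S4-C3, each a new bond between the two left-hand molecules. Every atom of the left-hand side stands on the right-hand side, and no bond is gone. C1-N7 and N2-C3 are triple bonds on the left-hand side and ring bonds on the right-hand side. The one group that is changed stands on the amino nitrogen: a phenyl group in the phenyl member, an ethyl group in the ethyl member. That nitrogen is bonded to C3 on both sides, in the cyano group on the left and in the ring on the right. The changed group stands on no atom whose bonds change: on each side the amino nitrogen lies between it and C3.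

Either member's reaction energy is a difference between the separate, relaxed molecules of the two sides: right-hand side less left-hand side; at neither level is a structure relaxed again: reactants and products stand as optimised at B3LYP-D3(BJ)/def2-SVP; what is compared throughout is the electronic reaction energy in the gas phase; two reaction energies within 1.0 kcal/mol of each other are too close to call; otherwise the more negative one is named as the lower.

At B3LYP-D3(BJ)/def2-SVP the phenyl member shows a reaction energy of -65.4 kcal/mol, the ethyl member one of -68.5 kcal/mol; the ethyl member's reaction energy is the lower of the two, by 3.1 kcal/mol.

The reaction energies at ωB97M-V/def2-TZVP are -71.6 kcal/mol (the phenyl member) and -74.5 kcal/mol (the ethyl member); the ethyl member's reaction energy is the lower of the two, by 2.9 kcal/mol.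

On paper, the ethyl member's reaction forwards and the phenyl member's backwards add up to an exchange, whose energy is the ethyl member's reaction energy less the phenyl member's.

The shifts from B3LYP-D3(BJ)/def2-SVP to ωB97M-V/def2-TZVP are -6.2 kcal/mol (the phenyl member) and -6.0 kcal/mol (the ethyl member); the difference between the two changes by 0.2 kcal/mol, from -3.1 kcal/mol to -2.9 kcal/mol.

Within the class (40 counted pairs from 30 reactions), a pair's difference changes by a median of 0.4 kcal/mol, against 4.3 kcal/mol for a reaction energy alone, both as sizes; in eight pairs out of ten the change is 2.1 kcal/mol or less; of 32 pairs with a lower member at B3LYP-D3(BJ)/def2-SVP, that member is still the lower at ωB97M-V/def2-TZVP in 31, the other one in none, and the call is too close in 1; the pairs counted for the class include this pair.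

If a further pair from the class is to be judged, estimate the difference at ωB97M-V/def2-TZVP by the one at B3LYP-D3(BJ)/def2-SVP; eight times out of ten the two lie within 2.1 kcal/mol; in 31 of the 32 ranked pairs the lower member stays the same; for a single reaction energy the median shift is 4.3 kcal/mol: at least twice a difference's 0.4 kcal/mol; what is measured is the change of level, not the error of either level.

Held against that rule, this pair's difference changes by 0.2 kcal/mol, within the rule's 2.1 kcal/mol; the ranking is the same both times: the ethyl member lies lower at B3LYP-D3(BJ)/def2-SVP and at ωB97M-V/def2-TZVP.

How often such an estimate holds was counted on some computed cases of the class; for further cases it may hold less often.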